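`C1[C@H](SC2=C(C(O)=O)N3[C@@H]([C@H](C3=O)[C@H](O)C)[C@H]2C)C[N:5](CCC[CH2:7][Br:1])[C@@H]1CNc1ccc(cc1)CN`

N5-C7 has to form and C7-Br1 has to break, and the drawing shows no other bond changing: `C1[C@H](SC2=C(C(O)=O)N3[C@@H]([C@H](C3=O)[C@H](O)C)[C@H]2C)C[N:5](CCC[CH2:7][Br:1])[C@@H]1CNc1ccc(cc1)CN>>C1[C@@H](C[N+:5]2([C@@H]1CNc1ccc(cc1)CN)[CH2:7]CCC2)SC1[C@@H]([C@H]2N(C([C@@H]2[C@H](O)C)=O)C=1C(O)=O)C.[Br-:1]`. The drawing shows a cyclisation in which an amine drives out bromide from its own chain.

What has to be known about the atoms involved? In the reactant, N5 is a ring nitrogen with three carbon neighbours and no formal charge. Three methylene groups link it to C7, and C7 carries Br1 and two hydrogens. In the product, N5 has four carbon neighbours and a formal positive charge, and Br1 is a bromide anion. The product has two five-membered rings that share one nitrogen atom.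

The drawing gives no distances, so the questions stay open: how long is the bond that has to break, how long are both bonds at the transition state, and how high does the barrier lie?

For the bond that has to break, the computation gives C7-Br1 measuring 1.96 Å in the path's first minimum. And at the transition state? The optimised structure there has N5-C7 of length 2.10 Å and C7-Br1 at 2.50 Å at the transition state. For the new bond, the comparison value is N5-C7 at 1.52 Å in the path's last minimum.

A second measure is needed for the bonds at the transition state: GFN2-xTB gave the bond orders, of Wiberg's kind. The forming bond has an N5-C7 bond order of 0.31 at the saddle point, and the breaking bond has a C7-Br1 bond order of 0.55.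

Only now comes the energy. The origin of both energies and geometries is the neural network potential OrbMol v2. For what comes next, the measure is gas-phase electronic energy, from the minimum on the reactant side, where nothing else is named. How high is the climb? The step has a barrier that comes to 20.0 kcal/mol. And where does it finish? The calculation assigns it a reaction energy that comes to -6.2 kcal/mol between the minima at either end, the products staying together as an ion pair. The path started from one starting conformer. The potential mimics ωB97M-V/def2-TZVPD.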